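Start with what sits on the atoms that react. The left side holds two molecules. One is `c1ccc(-[c:6]2nc[cH:9][n:3][n:5]2)cc1`, a six-membered triazine ring with three nitrogens: N3, N5 and one unlabelled nitrogen. A phenyl ring sits on its carbon C6, which lies between N5 and that unlabelled nitrogen. The other molecule is `c1csc([C:1]#[CH:8])c1`, an alkyne with a hydrogen on C8 and a thiophene ring on C1, attached through the thiophene carbon next to sulfur. The right side holds `c1ccc(-[c:6]2nc[cH:9][cH:8][c:1]2-c2cccs2)cc1` and `[N:3]#[N:5]`.

The step drawn here, read from left to right, is a Diels-Alder reaction of a triazine or pyridazine with an alkyne in which dinitrogen leaves in the same kinetic step. From the saddle point the path followed at this level leads down to the aromatic ring and dinitrogen and passes the bicyclic adduct's geometry without stopping at a minimum.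

In the triazine, C9 carries a hydrogen and is bonded to N3. Its other ring neighbour is an unlabelled carbon with a hydrogen of its own, and that carbon is bonded to the unlabelled nitrogen. Two ring atoms lie between C6 and C9 on either path round the ring. On the product side, the bond C6-C1 is new, and the bond C9-C8 is new. The bond C6-N5 breaks, and the bond N3-C9 breaks. N3 and N5, neighbours in the triazine, leave the ring as the dinitrogen molecule. The new six-membered ring is a pyridine ring, and its one nitrogen is the unlabelled nitrogen of the triazine. C1 and C8, joined by a triple bond in the alkyne, are now neighbouring ring atoms. The thiophene end of the alkyne is bonded to the carbon with the phenyl ring, and the hydrogen end is bonded to C9. The phenyl and thiophene rings therefore sit on adjacent carbons of the pyridine ring.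

Each reaction energy is taken between the separate, relaxed molecules of the two sides; electronic energies in the gas phase are used throughout; both levels are run on one set of geometries, from B3LYP-D3(BJ)/def2-SVP. The reaction energy of this step is -92.9 kcal/mol at B3LYP-D3(BJ)/def2-SVP, -97.0 kcal/mol at ωB97M-V/def2-TZVP: the reaction energy shifts by -4.1 kcal/mol. Over 156 counted steps of this class, the same change of level shifts the reaction energy by -2.1 kcal/mol in the median, by -3.2 kcal/mol to -1.1 kcal/mol in eight of ten; among those counted, this step lies under that span. On a further step of the class, take 2.1 kcal/mol off the value at B3LYP-D3(BJ)/def2-SVP, and the result estimates its reaction energy at ωB97M-V/def2-TZVP, usually to within 1.1 kcal/mol (how far the span above reaches from its median); the margin is on the shift between the two levels alone, not on how accurate either level is. This step by the rule: -92.9 kcal/mol less 2.1 kcal/mol comes to -95.0 kcal/mol, against -97.0 kcal/mol at ωB97M-V/def2-TZVP; 2.0 kcal/mol apart, outside the margin.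

How often such an estimate holds was counted on some computed cases of the class; for further cases it may hold less often.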